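The reactant `C[n:8]1[n:7][n:2][c:1](-c2ccc(-c3ccc(C(F)(F)F)cc3)o2)[n:4]1` is built around a five-membered ring of four nitrogen atoms and one carbon atom. A methyl group sits on N8, the one ring nitrogen that carries a substituent. C1, the ring carbon, carries a furan ring, joined through a carbon next to the furan oxygen. The second carbon next to that oxygen bears a phenyl ring, and a trifluoromethyl group stands para on the phenyl ring. Around the tetrazole ring the atoms run N8, N7, N2, C1, N4 and back to N8, so N7 is bonded to the methyl-bearing N8 and N2 to the furan-bearing C1. N4 is the atom between C1 and N8.

The reaction as drawn is `C[n:8]1[n:7][n:2][c:1](-c2ccc(-c3ccc(C(F)(F)F)cc3)o2)[n:4]1>>C[N-:8][N+:4]#[C:1]c1ccc(-c2ccc(C(F)(F)F)cc2)o1.[N:7]#[N:2]`. The step drawn here, read from left to right, is a loss of dinitrogen from a 2,5-disubstituted tetrazole to a nitrile imine.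

Two bonds break in the drawing, C1-N2 and N8-N7, and these are the two bonds that tie N7 and N2 to the rest of the ring. Cutting both frees N7 and N2 as `N#N`, drawn with a triple bond between them. The remaining atoms of the ring form an open chain of C1, N4 and N8 in `C[N-:8][N+:4]#[C:1]c1ccc(-c2ccc(C(F)(F)F)cc2)o1`. This chain is drawn with a triple bond between C1 and N4, a formal positive charge on N4 and a formal negative charge on N8. The methyl group stays on N8 and the furan ring on C1.

For the path from this tetrazole, energies are given in electronic energy at B3LYP-D3(BJ)/def2-SVP in the gas phase, unless something else is named, and a barrier is counted from the minimum at the reactant end of the path. Bond orders are Wiberg bond orders in the IAO basis and charges are IAO charges. Along the path the atoms to look at are C1, N2, N8 and N7, which hold the two bonds that break. At 24% of the stretch of the path in which the bonds change the electronic energy at B3LYP-D3(BJ)/def2-SVP in the gas phase is 29.4 kcal/mol above the minimum at the reactant end of the path, with C1-N2 at 1.42 Å (bond order 1.11), N8-N7 at 1.80 Å (0.77).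

Where does the transition state lie? The transition state lies at 54% of the stretch of the path in which the bonds change. How high is the barrier there? The calculation gives a 43.8 kcal/mol barrier in electronic energy above the minimum at the reactant end of the path at B3LYP-D3(BJ)/def2-SVP in the gas phase, and beside it stands a 51.8 kcal/mol barrier in electronic energy above the minimum at the reactant end of the path at ωB97M-V/def2-TZVP//B3LYP-D3(BJ)/def2-SVP in the gas phase.

The two bonds C1-N2 and N8-N7 remain the ones to look at, and at 54% of the stretch of the path in which the bonds change the electronic energy at B3LYP-D3(BJ)/def2-SVP in the gas phase is 43.8 kcal/mol above the minimum at the reactant end of the path, with C1-N2 at 1.81 Å (bond order 0.52), N8-N7 at 2.12 Å (0.36). At 54% of that stretch the path is not yet at its end: the energy there lies 22.0 kcal/mol above the minimum at the product end of the path. For the step as drawn, the calculation finds a 21.8 kcal/mol reaction energy in electronic energy between the minima at the two ends of the path at B3LYP-D3(BJ)/def2-SVP in the gas phase.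

How far have the bond changes come at the transition state? Judged by how far the bond changes have come at the transition state, 67% on average (under 40% early, over 60% late), the transition state is late; the per cent of the stretch says where it lies on the way, which is another measure. Along the path the bonds change in one stage.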